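In `Clc1cccc(-c2ccc[n:5][c:9]2[N:6]=[N+:7]=[N-:3])c1>>Clc1cccc(-c2ccc[n:5]3[n:3][n:7][n:6][c:9]23)c1`, N5-N3 is the bond that has to be made.

The step drawn here, read from left to right, is an azide-tetrazole ring closure.

And what has to be broken? No bond is drawn as breaking, and the change lies in how the atoms of the azide chain are bonded.

What is the molecule on the left? It is a pyridine ring that carries an azide chain on C9, the ring carbon next to the ring nitrogen N5. The chain runs from C9 through N6 and N7 to the terminal N3, with a formal plus charge on N7 and a formal minus charge on N3. The other ring neighbour of C9 bears a phenyl ring, with chlorine meta to the link between the two rings.

What is the molecule on the right? It has two fused rings and no formal charges. The new five-membered ring holds N5, N3, N7, N6 and C9, four nitrogens and one carbon, and it shares the edge between N5 and C9 with the six-membered ring.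

What becomes of the chain? C9-N6, single on the left, gains double-bond character as a bond of the new ring, while N6-N7, double on the left, drops in bond order. N7-N3, the outer bond of the chain, is a ring bond on the right.

What sits at the reacting atoms? Neither N5 nor N3 carries a hydrogen on either side. N5 has two neighbours on the left and three on the right, and N3 has one neighbour on the left and two on the right.

Every structure stays as optimised in the gas phase; a solvent model changes the energy alone; a barrier is counted from the reactant at its lowest located minimum; all barriers rest on electronic energies from B3LYP-D3(BJ)/def2-SVP. In the gas phase this step's barrier is 19.5 kcal/mol; in a conductor-like polarizable continuum model of acetonitrile it is 18.7 kcal/mol; that makes a shift of -0.8 kcal/mol. Taking the 414 counted steps of the class together, the median of the shifts is -1.2 kcal/mol, and -1.8 kcal/mol to -0.5 kcal/mol is the span of eight in ten; this step, itself counted, lies within that span. With a further step of the class in view, the barrier in the conductor-like model of acetonitrile is estimated as the one in the gas phase less 1.2 kcal/mol; the margin that goes with the estimate is 0.7 kcal/mol, the farthest that the span runs from its median; what the margin covers is the shift's spread among the counted steps, not a model's error; at 0.7 kcal/mol the margin is over half of the median's 1.2 kcal/mol: the rule says which way the barrier shifts rather than how far. For the step at hand, 19.5 kcal/mol less 1.2 kcal/mol gives 18.3 kcal/mol, while the conductor-like model of acetonitrile gives 18.7 kcal/mol, so that 0.4 kcal/mol lies between the two, inside the margin; had nothing been taken off, 0.8 kcal/mol would lie between the two.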